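On seeing `CN1[CH2:6][C:3](c2ccco2)=[C:1](C)[CH2:4]1>>Cn1[cH:6][c:3](-c2ccco2)[c:1](C)[cH:4]1.[H][H]` the forecaster thought that the two hydrogens on C4 and C6 would leave in one move while a bond formed between them. The step drawn here, read from left to right, is a loss of dihydrogen from a five-membered ring (a 1,4-elimination across the ring). The drawing itself fixes what can be said without any calculation. The ring holds five atoms: the nitrogen with its methyl group, C4, C1, C3 and C6. C1 carries a methyl group, C3 carries a furyl group, and the C1-C3 double bond lies between the two saturated carbons. H6-C6 and C4-H4 break, and H6-H4 forms. The ring on the right of the arrow is aromatic, and dihydrogen stands beside it.

What has to be known? Three things: what the step costs, how long the changing bonds are at the saddle point, and where that saddle point lies between the two ends of the path.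

On the cost, the forecaster reasoned that two strong carbon-hydrogen bonds would have to weaken at once while the new bond was only partly formed. It reasoned that the gain from the aromatic ring would arrive only late in the shift of the pi electrons. The forecaster argued that the two hydrogens would already sit roughly where a cyclic electron shift needs them. The forecaster concluded that the barrier would be set by these costs. On the lengths, the forecaster expected both carbon-hydrogen bonds to stretch by a like amount at the saddle point. It reasoned that H6-C6 would be marginally the longer because the furyl group on C3 would better support the incipient pi bond there. On position, the forecaster reasoned that an overall favourable reaction would keep the saddle point from lying close to the product, and it concluded that the transition state would be central.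

Each of these claims needs a number. How high is the climb? An energy needs its terms stated, and here unless something else is named, barriers are counted from the minimum at the reactant end of the path and given in free energy (low modes after Grimme, 1 M), in the gas phase, at M06-2X/def2-TZVP//B3LYP-D3(BJ)/def2-SVP. For this step the calculation gives a 45.8 kcal/mol barrier above the minimum at the reactant end of the path, in free energy (low modes after Grimme, 1 M) at M06-2X/def2-TZVP//B3LYP-D3(BJ)/def2-SVP in the gas phase. The blind forecast of 43.0 kcal/mol for the barrier in free energy (low modes after Grimme, 1 M) above the minimum at the reactant end of the path at M06-2X/def2-TZVP//B3LYP-D3(BJ)/def2-SVP in the gas phase turned out 2.8 kcal/mol too low. What does the whole step come to? The two ends of the path stand apart by a reaction energy that comes to -3.4 kcal/mol between the minima at the two ends of the path, in free energy (low modes after Grimme, 1 M) at M06-2X/def2-TZVP//B3LYP-D3(BJ)/def2-SVP in the gas phase.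

How long is the bond that H6 leaves? The optimised structures have an H6-C6 distance of 1.12 Å at the reactant end of the path and an H6-C6 distance of 1.49 Å at the transition state. The forecast of 1.46 Å for H6-C6 turned out 0.03 Å too short, which counts as a hit. The sceptic asks the same of the other carbon, where the path carries a C4-H4 distance of 1.12 Å at the reactant end of the path and a C4-H4 distance of 1.52 Å at the transition state. The forecast of 1.44 Å for C4-H4 turned out 0.08 Å too short, which counts as a hit. And the new bond between the hydrogens? The computed path has an H6-H4 distance of 1.11 Å and an H6-H4 distance of 0.76 Å at the product end of the path.

Lengths leave one question open. How far has each bond come? That takes a scale: by bond order is meant the Wiberg bond order in the IAO basis, by charge the IAO charge, at B3LYP-D3(BJ)/def2-SVP. The calculation has H6-H4 with a bond order of 0.40 at the transition state, H6-C6 with a bond order of 0.48 and C4-H4 with a bond order of 0.46. Inside the ring stand C6-C3 with a bond order of 1.17, C1-C4 with a bond order of 1.20 and C3-C1 with a bond order of 1.52. Set against the ends of the path, these values become shares of the way. H6-H4 has covered 40% of the way to its product bond order. H6-C6 has covered 48% of the way to its product bond order, and C4-H4 has covered 50% of the way to its product bond order. At the transition state, C4-H4 and H6-C6 are about equally far along. On average the three forming and breaking bonds stand at 46% of their change in bond order at the transition state. Does the path break into parts? Along the path the bonds change in one stage. As for the look of the transition state, the blind forecast that the transition state would be central holds: the saddle point is central.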